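Both reactions start from the same diazo compound, `CC[C:2](C)=[N+:1]=[N-:3]`, whose diazo carbon C2 bears a methyl and an ethyl group. The partner is a terminal alkyne: `[CH:6]#[C:5]C` in the methyl member and `[CH:6]#[C:5]CO` in the hydroxymethyl member. C2 bonds to C5 and the terminal nitrogen N3 bonds to C6, so two bonds form and the reacting atoms close a ring of five atoms. The one change sits on C5, an atom that gains a bond: one member has a methyl group there and the other a hydroxymethyl group.

The forecaster judged that the diazo compound would be an electron-rich partner. It reasoned that a methyl group would be weakly donating. The forecaster expected the hydroxymethyl group to be slightly withdrawing through its carbon-oxygen bond and to make the alkyne a marginally better partner for C2. It expected the hydroxyl group to reach back toward N1 in the transition state. The forecaster reasoned that this contact would be absent in the separated alcohol and would appear only as the two molecules approach. The forecaster concluded that the hydroxymethyl member would have the lower barrier and that these two effects would fix the gap between the members.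

Barriers are counted from the separated molecules; unless something else is named they are given in electronic energy, in the gas phase, at ωB97M-V/def2-TZVP//B3LYP-D3(BJ)/def2-SVP. The blind forecast that the hydroxymethyl member would have the lower barrier holds: the barrier in electronic energy above the separated molecules at ωB97M-V/def2-TZVP//B3LYP-D3(BJ)/def2-SVP in the gas phase for the hydroxymethyl member, 10.8 kcal/mol, is lower than that for the methyl member, 15.0 kcal/mol. On the size of the effect, the blind forecast of 1.5 kcal/mol for the gap by which the hydroxymethyl member would lie below the other, both barriers taken in electronic energy above the separated molecules at ωB97M-V/def2-TZVP//B3LYP-D3(BJ)/def2-SVP in the gas phase, came out 2.7 kcal/mol too small. In the calculation, the barrier in electronic energy above the separated molecules at ωB97M-V/def2-TZVP//B3LYP-D3(BJ)/def2-SVP in the gas phase of the hydroxymethyl member lies 4.2 kcal/mol below that of the methyl member.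

Next come the transition states of the two members. The varied group stands on C5, and the new bond at that carbon is C2-C5; the other new bond is N3-C6, at the far end of the alkyne. By bond order is meant the Wiberg bond order in the IAO basis, by charge the IAO charge, at B3LYP-D3(BJ)/def2-SVP. Distances and charges at the reacting atoms are the next question. The two members are about the same in the C2-C5 distance, the N3-C6 distance, the charge on C2, the charge on N3 and the charge on C6, all at the transition state. On the atom that carries the varied group, the charge on C5 at the transition state of the hydroxymethyl member, -0.10 e, is more negative than that at the transition state of the methyl member, -0.07 e. Turning to how evenly the ring closes, C2-C5 and N3-C6 are about equally far along at the transition state of the hydroxymethyl member. As to the position on the path, the transition state is early in both members.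

The step ends in `CC[C@@]1(C)N=NC=C1C` and `CC[C@@]1(C)N=NC=C1CO`, and the reaction energy in electronic energy between the separate, relaxed molecules of the two sides at ωB97M-V/def2-TZVP//B3LYP-D3(BJ)/def2-SVP in the gas phase for the hydroxymethyl member, -61.3 kcal/mol, is lower than that for the methyl member, -59.8 kcal/mol. The barrier in electronic energy above the separated molecules at B3LYP-D3(BJ)/def2-SVP in the gas phase for the methyl member, 12.0 kcal/mol, is higher than that for the hydroxymethyl member, 7.9 kcal/mol.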